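`C[C:5]1=[C:9](c2cccnc2)[CH2:3]C[CH2:1]1`

The reacting atoms, straight from the drawing: C5 carries a methyl group, C9 carries a pyridine ring, and the two share the ring double bond; C3 is bonded to C9 and holds H3, while C1 is bonded to C5 and holds H1. The drawing itself: `C[C:5]1=[C:9](c2cccnc2)[CH2:3]C[CH2:1]1>>C[C:5]1=[CH:1]C[CH:3]=[C:9]1c1cccnc1.[H][H]`.

As drawn, from left to right, this step is a loss of dihydrogen from a five-membered ring (a 1,4-elimination across the ring).

Reading across the arrow, H3-H1 forms, and H3-C3 and C1-H1 break. In the ring, C3-C9 rises to a double bond, C5-C1 rises to a double bond, and C9-C5 drops to a single bond.

What is open is the height of the saddle point, and what that height means. How many kcal/mol separate it from the reactant? From which starting point is that count made? Does the number move when the geometries stay put and the level of theory changes? And what does a continuum solvent do to it?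

Unless something else is named, barriers are counted from the reactant at its lowest located minimum and given in electronic energy, in the gas phase, at ωB97M-V/def2-TZVP//B3LYP-D3(BJ)/def2-SVP. The saddle point of this step stands at a barrier of 64.8 kcal/mol at ωB97M-V/def2-TZVP//B3LYP-D3(BJ)/def2-SVP in the gas phase, in electronic energy, above the reactant at its lowest located minimum.

Now the zero. The same saddle point also has a barrier of 64.7 kcal/mol at ωB97M-V/def2-TZVP//B3LYP-D3(BJ)/def2-SVP in the gas phase, in electronic energy, above the minimum at the reactant end of the path.

Next comes the level of theory, with the structures held fixed. One set of structures, the saddle point and the minima on both sides as optimised at B3LYP-D3(BJ)/def2-SVP, gives a barrier in electronic energy above the reactant at its lowest located minimum in the gas phase of 61.2 kcal/mol at B3LYP-D3(BJ)/def2-SVP, 66.1 kcal/mol at B3LYP/6-31G(d), 67.9 kcal/mol at M06-2X/6-31G(d), 66.5 kcal/mol at ωB97X-D/def2-TZVP and 64.8 kcal/mol at ωB97M-V/def2-TZVP.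

Three shifts against the geometry's own level are worth keeping in these notes. To begin, with B3LYP-D3(BJ)/def2-SVP as the reference, B3LYP/6-31G(d)//B3LYP-D3(BJ)/def2-SVP gives a barrier, counted from the reactant at its lowest located minimum, that is 4.9 kcal/mol higher, in electronic energy in the gas phase. Next, with B3LYP-D3(BJ)/def2-SVP as the reference, M06-2X/6-31G(d)//B3LYP-D3(BJ)/def2-SVP gives a barrier, counted from the reactant at its lowest located minimum, that is 6.7 kcal/mol higher, in electronic energy in the gas phase. The third: with B3LYP-D3(BJ)/def2-SVP as the reference, ωB97X-D/def2-TZVP//B3LYP-D3(BJ)/def2-SVP gives a barrier, counted from the reactant at its lowest located minimum, that is 5.3 kcal/mol higher, in electronic energy in the gas phase.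

The continuum models come last, two for each of two solvents. Going from the gas phase to a conductor-like polarizable continuum model of acetonitrile at B3LYP-D3(BJ)/def2-SVP, in electronic energy, moves the barrier, counted from the reactant at its lowest located minimum, by 0.6 kcal/mol: the two values count as about the same. With the other model of that solvent, going from the gas phase to the SMD (solvation model based on density) continuum model of acetonitrile at B3LYP-D3(BJ)/def2-SVP, in electronic energy, moves the barrier, counted from the reactant at its lowest located minimum, by 0.3 kcal/mol: the two values count as about the same. For the second solvent, going from the gas phase to a conductor-like polarizable continuum model of toluene at B3LYP-D3(BJ)/def2-SVP, in electronic energy, moves the barrier, counted from the reactant at its lowest located minimum, by 0.3 kcal/mol: the two values count as about the same. Its other model completes the set: going from the gas phase to the SMD (solvation model based on density) continuum model of toluene at B3LYP-D3(BJ)/def2-SVP, in electronic energy, moves the barrier, counted from the reactant at its lowest located minimum, by 0.1 kcal/mol: the two values count as about the same.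

Last, where the step leads. The step carries a 32.0 kcal/mol reaction energy at B3LYP-D3(BJ)/def2-SVP in the gas phase, in electronic energy, between the minima at the two ends of the path. It also carries a 31.8 kcal/mol reaction energy at ωB97M-V/def2-TZVP//B3LYP-D3(BJ)/def2-SVP in the gas phase, in electronic energy, between the minima at the two ends of the path.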